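In the reaction `C[n:1]1[n:8][n:7][c:9](-c2ccc(-c3ccc(Br)cc3)cc2)[n:6]1>>C[N-:1][N+:6]#[C:9]c1ccc(-c2ccc(Br)cc2)cc1.[N:8]#[N:7]`, a methyl group sits on N1 and a biphenyl group on C9, with bromine at the para position of the second benzene ring. As drawn, from left to right, this step is a loss of dinitrogen from a 2,5-disubstituted tetrazole to a nitrile imine.

The reactant's central ring has five members, four nitrogen atoms and one carbon atom, and it bears these two substituents and no others. Going round it from the methyl-bearing nitrogen, the atoms run N1, N8, N7, C9, N6, and N6 closes the ring onto N1. N1 therefore has N8 and N6 as ring neighbours, and C9 has N7 and N6. N6 stands between the two substituted ring atoms, while N8 and N7 are adjacent and carry no substituent.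

Two bonds break in this step: C9-N7 and N1-N8. These are the two ring bonds that flank N8-N7, so that pair of atoms leaves the ring as one unit, and one molecule gives two. No new ring forms, and every bond to the methyl group, the biphenyl group and the bromine stays as drawn.

The departing unit is `[N:8]#[N:7]`, with N8-N7 now a triple bond. The remainder is the open chain `C[N-:1][N+:6]#[C:9]c1ccc(-c2ccc(Br)cc2)cc1`, which runs from the methyl group through N1 and N6 to C9 and the biphenyl group. In it C9-N6 is a triple bond, N6 bears a formal positive charge and N1 a formal negative charge, and the molecule is neutral overall, as the reactant is.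

The geometries come from B3LYP-D3(BJ)/def2-SVP; the barriers, electronic energies in the gas phase, count from the reactant at its lowest located minimum. From B3LYP/def2-SVP to B3LYP-D3(BJ)/def2-SVP this step's barrier goes from 44.2 kcal/mol to 44.1 kcal/mol: by -0.1 kcal/mol. Among the 125 steps of its class computed alike the median move is 0.0 kcal/mol; between -0.5 kcal/mol and +0.2 kcal/mol lie eight of ten: this step lies inside that span. The class's median move, 0.0 kcal/mol, is small: what counts on a next step of this class computed alike is the allowance: the barrier at B3LYP/def2-SVP with the median added came within 0.5 kcal/mol of the barrier at B3LYP-D3(BJ)/def2-SVP in eight of ten or more of these steps. On this step itself 44.2 kcal/mol with the median added gives 44.2 kcal/mol, 0.1 kcal/mol from the 44.1 kcal/mol at B3LYP-D3(BJ)/def2-SVP: within that allowance.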